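The forecaster pictured a closed loop on seeing the reactant `C/[CH:9]=[CH:7]/[C:5](C)(N)[OH:3]`: it reasoned that the hydroxyl hydrogen and the vinylic hydrogen would pair while the carbon skeleton splits. To the forecaster no strong charges should be needed, since it thought the electrons would flow round the ring.

What do the drawn structures say by themselves? The products are `C[C:5](N)=[O:3]`, `[CH:7]#[C:9]C` and `[H][H]`. H3-H9 forms. C9-H9 breaks, C5-C7 breaks and O3-H3 breaks. C5-O3 rises to a double bond and C7-C9 rises to a triple bond. The six reacting atoms H3, O3, C5, C7, C9 and H9 make up a ring at the saddle point.

How high did the forecaster think the barrier would be? The forecaster reasoned that the amino group and the methyl group would help the products and not the transition state. It thought that a carbon-carbon bond and two bonds to hydrogen would have to give at once, and that the new bond between the hydrogens and the new pi bonds would repay only part of this. It expected the step to be among the costly ones of its kind.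

Where did the forecaster think the transition state would lie? The forecaster argued that the bond between the two hydrogens would stay weak until both are close to release. It therefore expected a product-like saddle point, with the carbon-carbon bond stretched beyond its normal length and the oxygen-hydrogen bond appreciably stretched.

What does the saddle point look like in the calculation? The ring shows H3-H9 at 0.89 Å and C9-H9 at 1.57 Å and C5-C7 at 2.24 Å and O3-H3 at 1.34 Å at the transition state.

How far has each bond come? A word on the measure is needed: bond orders are Wiberg bond orders in the IAO basis and charges are IAO charges, at B3LYP-D3(BJ)/def2-SVP on the data set's geometries. On the bonds that break: C9-H9 stands at 68% of its change in bond order at the transition state, C5-C7 stands at 68% of its change in bond order, and O3-H3 stands at 61% of its change in bond order. On the bond that forms: H3-H9 stands at 52% of its change in bond order. For the two bonds of H9, C9-H9 is further along than H3-H9 at the transition state. Over the whole ring, on average the four forming and breaking bonds stand at 62% of their change in bond order at the transition state, and the calculation gives a synchronicity of 0.94 at the transition state.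

What of the two bonds that tighten? The calculation gives a C7-C9 bond order of 2.45 at the transition state and a C5-O3 bond order of 1.41.

How is the charge spread round the ring? The calculation puts 0.41 e on C5 and -0.46 e on O3, with -0.31 e on C7. The two hydrogens carry 0.18 e on H3 and -0.07 e on H9.

How are the energies counted? For all that comes next, barriers are counted from the reactant as the data set optimised it on its own; unless something else is named they are given in electronic energy, in the gas phase, at B3LYP-D3/TZVP. The energies are the RGD1 data set's own, at B3LYP-D3/TZVP; the set assigned the saddle point to this reaction with a trained classifier and reports no path followed from it at a DFT level; bond orders and charges are ours, at B3LYP-D3(BJ)/def2-SVP on the data set's geometries.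

How high is the climb? The calculation gives a barrier of 85.7 kcal/mol in electronic energy at B3LYP-D3/TZVP in the gas phase (above the reactant as the data set optimised it on its own).

Where do the three products stand? The calculation gives a reaction energy of 39.5 kcal/mol in electronic energy at B3LYP-D3/TZVP in the gas phase (between the molecules of the two sides, each as the data set optimised it on its own).

What does the way back cost? The calculation gives a reverse barrier of 46.2 kcal/mol in electronic energy at B3LYP-D3/TZVP in the gas phase (above the separate products, each as the data set optimised it on its own).

Now the verdicts, one at a time. On the barrier: the blind forecast of 62.0 kcal/mol for the barrier in electronic energy at B3LYP-D3/TZVP in the gas phase (above the reactant as the data set optimised it on its own) came out 23.7 kcal/mol too low.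

On the place of the saddle point: the blind forecast that the transition state would be late holds: this is a late transition state.

On the carbon-carbon distance: the blind forecast of 2.15 Å for C5-C7 at the transition state came out 0.09 Å too short, which counts as a hit.

On the oxygen-hydrogen distance: the forecast of 1.35 Å for O3-H3 came out 0.01 Å too long, which counts as a hit.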